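Read the structures as drawn. The reactant `C[CH:7]([C:2](=O)C(O)O)[CH:4]=[CH2:9]` has a carbon, C7, that carries four different things: a methyl group, a hydrogen, the vinyl group made of C4 and C9, and the ketone carbon C2. On the other side of C2 sits a carbon bearing two hydroxyl groups. The product `C[CH:7]1[CH2:9][CH:4]1[C:2](=O)C(O)O` is a cyclopropane built from C7, C9 and C4, with the methyl group on C7 and the acyl group now on C4.

Setting the two drawings side by side gives the list of changes. C7-C2 breaks. C4-C2 forms. C7-C9 forms and closes the three-membered ring. C4-C9 drops to a single bond. No reagent takes part, and the four reacting atoms C2, C7, C9 and C4 make up a ring of four at the saddle point.

What would one expect from the drawings alone? The forecaster reasoned that a shift of the acyl group over so short a carbon unit would have poor orbital overlap. It reasoned that the saddle point should therefore carry diradical character, with the old bond to the acyl carbon largely undone while the new bonds would not have properly formed. The forecaster pictured the acyl carbon bridging its old and new partners at roughly equal and stretched distances. It expected the breaking bond to have moved further from its reactant value than the forming acyl bond toward its product value. On the height, the forecaster argued that the carbonyl and the methyl group would help only slightly and that the dihydroxymethyl group would be a spectator. It thought that the cost of undoing a strong carbon-carbon bond and of making a small ring should set the barrier.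

Now the geometry of the saddle point. The calculation gives lengths of 1.54 Å for C4-C2 and 2.17 Å for C7-C9 and 1.56 Å for C7-C2 at the transition state. On the new acyl bond: the forecast of 2.15 Å for C4-C2 is 0.61 Å longer than the calculated value. On the old acyl bond: the forecast of 2.10 Å for C7-C2 is 0.54 Å longer than the calculated value. The ring-closing contact stands apart from both acyl bonds in the calculated geometry: C7-C9 at the transition state, 2.17 Å, is longer than C7-C2, 1.56 Å.

How far has each bond changed? A word on terms: by bond order is meant the Wiberg bond order in the IAO basis, by charge the IAO charge, at B3LYP-D3(BJ)/def2-SVP on the data set's geometries. For the acyl carbon and its two partners the calculation gives C4-C2 with a bond order of 0.84 at the transition state and C7-C2 with a bond order of 0.82. As shares of the change between reactant and product, C4-C2 has made 80% of its change in bond order, and C7-C2 has made 15% of its change in bond order. On these two bonds: the blind forecast that C7-C2 would be further along than C4-C2 at the transition state does not hold: at the transition state, C7-C2 is less advanced than C4-C2. For the ring closure, C7-C9 has made 39% of its change in bond order at the transition state, and at the transition state, C7-C9 is less advanced than C4-C2. The former double bond appears in the calculation as C4-C9 with a bond order of 1.44 at the transition state. Over the whole set, the three forming and breaking bonds have made 45% of their change in bond order on average, and the transition state is central. The calculation also gives a synchronicity of 0.60 at the transition state.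

Does the acyl carbon carry charge at this point? The calculation puts 0.25 e on C2 at the transition state and -0.17 e on C9.

That leaves the energies. For these, what follows is electronic energy at B3LYP-D3/TZVP in the gas phase wherever nothing else is named, with each barrier counted from the reactant as the data set optimised it on its own. The RGD1 data set reports no path followed from this saddle point at a DFT level; it assigned the saddle point to this reaction with a trained classifier; the energies, at B3LYP-D3/TZVP, are the set's own, and the bond orders and charges are ours, at B3LYP-D3(BJ)/def2-SVP on the set's geometries. The climb from the open-chain ketone comes out as a barrier of 73.6 kcal/mol in electronic energy at B3LYP-D3/TZVP in the gas phase (above the reactant as the data set optimised it on its own). On the height: the blind forecast of 58.0 kcal/mol for the barrier in electronic energy at B3LYP-D3/TZVP in the gas phase (above the reactant as the data set optimised it on its own) lies 15.6 kcal/mol under the calculated value. Comparing the two sides, the calculation gives a reaction energy in electronic energy at B3LYP-D3/TZVP in the gas phase (between the molecules of the two sides, each as the data set optimised it on its own) that comes to 2.5 kcal/mol. For the way back from the cyclopropyl ketone the calculation gives a 71.1 kcal/mol reverse barrier in electronic energy at B3LYP-D3/TZVP in the gas phase (above the product as the data set optimised it on its own).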